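Which bonds change in `C/[N+:2]([CH2-:3])=[CH:1]/C#N.C1CC1[C:4]#[CH:9]>>C[N:2]1[CH2:3][C:4](C2CC2)=[CH:9][C@@H:1]1C#N`, and how high is the barrier of this step?

The bonds that have to be made are C1-C9 and C3-C4, and none is drawn as breaking. As drawn, from left to right, this step is a 1,3-dipolar cycloaddition of an azomethine ylide to an alkyne.

Look at the ylide `[CH2-:3]/[N+:2](C)=[CH:1]\C#N`. Its three reacting atoms run C1, N2, C3. N2 bears a methyl group and a formal positive charge, and it carries a double bond to C1. C1 holds one hydrogen and the cyano group. C3 is a methylene end with a formal negative charge. The alkyne `[CH:9]#[C:4]C1CC1` has a triple bond between C4 and C9. C4 bears a cyclopropyl group, and C9 is the terminal carbon with its one hydrogen.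

The product is `C[N:2]1[CH2:3][C:4](C2CC2)=[CH:9][C@@H:1]1C#N`, and what is new in it is a five-membered ring of N2, C3, C4, C9 and C1. C9-C4 is a double bond in that ring. N2 is a neutral ring nitrogen with single bonds alone, and the formal charges are gone. C3 is a ring methylene carbon bonded to N2 and C4. C1 is a stereocentre as drawn, bonded to N2, C9, its hydrogen and the cyano group.

In this class two molecules meet at the saddle point; its barriers here are measured from the separated molecules, at B3LYP-D3(BJ)/def2-SVP, on that level's own geometries and harmonic frequencies, each gas ideal at 1 atm, 298.15 K. To the electronic barrier are added the changes in zero-point energy and thermal enthalpy and the entropy term, which is minus the temperature times the change in entropy. In electronic energy the barrier is 2.7 kcal/mol, in free energy 16.5 kcal/mol: this step's correction comes to +13.8 kcal/mol. By itself the entropy term is +13.0 kcal/mol: two molecules that moved freely are one unit at the saddle point, and that motion is now vibration. 56 steps of the class are counted: their median correction is +12.9 kcal/mol, and four of five run from +12.0 kcal/mol to +14.0 kcal/mol; this step's correction lies inside that range. With only the electronic barrier of a further step in hand: add 12.9 kcal/mol, keep 1.1 kcal/mol as margin; at least four of five counted steps lay inside. On this step the rule predicts 15.6 kcal/mol, the calculation finds 16.5 kcal/mol, 0.9 kcal/mol away, inside the margin.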